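`Cl[C:8]1=[CH:9][C:7](=[O:10])[C:2](=[O:5])[O:3]1`

Carbonyl oxygens O5 and O10 sit on the neighbouring ring carbons C2 and C7, a chlorine atom sits on C8, and a hydrogen sits on C9, in the reaction `Cl[C:8]1=[CH:9][C:7](=[O:10])[C:2](=[O:5])[O:3]1>>Cl[C:8]([CH:9]=[C:7]=[O:10])=[O:3].[C-:2]#[O+:5]`. The step drawn here, read from left to right, is a loss of carbon monoxide from a furan-2,3-dione to an alpha-oxoketene. The reactant `[O:10]=[C:7]1[CH:9]=[C:8](Cl)[O:3][C:2]1=[O:5]` is a five-membered ring, closed through O3, which links C2 to C8. Two bonds break, O3-C2 and C2-C7, and both belong to C2. C2 leaves with O5 as `[C-:2]#[O+:5]`, where the two atoms share a triple bond and carry formal charges, negative on C2 and positive on O5. The remaining atoms form the open chain `[O:10]=[C:7]=[CH:9][C:8](=[O:3])Cl`. In it O3-C8 rises to a double bond, giving an acid chloride group at C8; C9-C8 drops to a single bond; C7-C9 rises to a double bond, giving the ketene unit that ends in O10. Nothing was optimised in a solvent model: the gas-phase geometries are kept, and the energy in such a model is computed on them as they are; a barrier is counted from the reactant at its lowest located minimum; barriers are told in electronic energy, at B3LYP-D3(BJ)/def2-SVP. This step has a barrier of 17.6 kcal/mol in the gas phase and one of 19.7 kcal/mol in a conductor-like polarizable continuum model of acetonitrile; the shift with the change of medium is +2.1 kcal/mol. With 368 steps of this class counted, this change of medium moves the barrier by +3.1 kcal/mol in the median; +1.8 kcal/mol to +3.7 kcal/mol covers eight of ten steps; this step, itself counted, lies within that span. If a further step of this class is in question, the class's rule gives that step's barrier in the conductor-like model of acetonitrile as the one in the gas phase plus 3.1 kcal/mol, plus or minus 1.3 kcal/mol, the farthest that the span runs from its median; the margin is on the shift alone, not on how true the continuum model is. Worked through for this step, 17.6 kcal/mol plus 3.1 kcal/mol equals 20.7 kcal/mol; the barrier computed in the conductor-like model of acetonitrile is 19.7 kcal/mol; the two lie 1.0 kcal/mol apart, inside the margin; had nothing been added, 2.1 kcal/mol would lie between the two.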